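The question: in the step `F[C:7](=[CH2:5])[CH:3]=[O:6].C1C[CH:1]=[CH:9]O1>>F[C:7]1=[CH:3][O:6][C@@H:1]2CCO[C@@H:9]2[CH2:5]1`, which bonds change between which atoms, what barrier does the step have in two kinds of calculation, and what does that say for a next step of its class?

In `[CH2:5]=[C:7](F)[CH:3]=[O:6]` a fluorine atom sits on C7, one end of the carbon-carbon double bond; the other end, C5, is a methylene end with two hydrogens. C7 also carries the aldehyde group, with C3 as its carbon and O6 as its oxygen. In `[CH:1]1=[CH:9]OCC1` the double bond between C9 and C1 lies in a five-membered ring: C9 bears the ring oxygen and one hydrogen, and C1 bears a ring methylene group and one hydrogen. The step drawn here, read from left to right, is a hetero-Diels-Alder reaction of a heterodiene with an alkene. The heterodiene is the chain of C5, C7, C3 and O6; the alkene is the pair C9 and C1.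

Two bonds form: C5-C9 forms between the methylene end and the ring carbon that bears the oxygen, and O6-C1 forms between the aldehyde oxygen and the other ring carbon. C5-C7 drops to a single bond, C3-O6 drops to a single bond and C9-C1 drops to a single bond, and C7-C3 rises to a double bond. At the saddle point the reacting atoms form a ring of six atoms, and the transition state is endo.

The product `F[C:7]1=[CH:3][O:6][C@@H:1]2CCO[C@@H:9]2[CH2:5]1` has a new six-membered ring holding O6, fused at C1 and C9 to the five-membered ring. The fluorine now stands on a ring alkene carbon, C1 now bears O6, and C9 now bears C5 beside its ring oxygen.

Counted from the separated molecules: electronic energies, gas phase, geometries from B3LYP-D3(BJ)/def2-SVP throughout. At B3LYP/def2-SVP this step's barrier is 27.4 kcal/mol, at B3LYP-D3(BJ)/def2-SVP 19.8 kcal/mol: a move by -7.6 kcal/mol. Among the 153 steps of its class computed alike the median move is -7.4 kcal/mol; between -8.5 kcal/mol and -6.5 kcal/mol lie eight of ten: this step lies inside that span. For a next step of this class computed alike: add the class's median to the barrier at B3LYP/def2-SVP and allow for 1.1 kcal/mol: in eight of ten or more of these steps the sum lay that near the barrier at B3LYP-D3(BJ)/def2-SVP. For this step too the sum came within the allowance: 20.0 kcal/mol, 0.2 kcal/mol from its barrier at B3LYP-D3(BJ)/def2-SVP; without the median added the miss is 7.6 kcal/mol; this step is one of the 153 steps counted.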